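What's drawn: a five-membered carbon ring with two double bonds and one saturated ring carbon, `C[C@@:3]1([CH:6]=O)[CH:8]=[CH:9][CH:4]=[C:5]1Br`. That saturated carbon is C3. It carries a methyl group and a formyl group, whose carbon is C6. Its ring neighbours are C8, which has a hydrogen, and C5, which has the bromine. C8 is double-bonded to C9, C5 is double-bonded to C4, and a single bond joins C9 and C4. The formyl group therefore stands next to two possible landing sites, one with a hydrogen and one with the bromine.

Route one, the shift away from the group, runs `C[C@@:3]1([CH:6]=O)[CH:8]=[CH:9][CH:4]=[C:5]1Br>>C[C:3]1=[C:5](Br)[CH:4]=[CH:9][C@H:8]1[CH:6]=O`. C6-C8 forms and C6-C3 breaks. C3-C5 rises to a double bond and C9-C4 rises to a double bond, while C8-C9 drops to a single bond and C4-C5 drops to a single bond. The bromine stays on C5, now part of a ring double bond, and C8 becomes the saturated carbon, with a hydrogen and the formyl group.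

Route two, the shift onto the substituted carbon, runs `C[C@:3]1([CH:6]=O)[CH:8]=[CH:9][CH:4]=[C:5]1Br>>C[C:3]1=[CH:8][CH:9]=[CH:4][C@@:5]1(Br)[CH:6]=O`. Its reactant is drawn as the mirror image of route one's, but either enantiomer can take either route. C6-C5 forms and C6-C3 breaks. C3-C8 rises to a double bond and C4-C9 rises to a double bond, while C5-C4 drops to a single bond and C9-C8 drops to a single bond. Here C5 ends up saturated, with the bromine and the formyl group on one carbon. The bond that breaks is common to both routes, and the fork lies in the bond that forms.

The forecaster reasoned that the receiving carbon would separate the two paths. Landing on C8 would leave the bromine on a ring double bond, in conjugation with the diene. Landing on C5 would build a quaternary centre with two electron-withdrawing groups on one carbon, and it would take the bromine out of conjugation with the ring. The forecaster pictured the formyl group sliding in past the bromine on that route. The forecaster thought that the transition state leading to C5 would already carry part of that price. The forecaster expected that the shift away from the group would have the lower barrier, and it guessed a definite size for the gap.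

The level is ωB97M-V/def2-TZVP//B3LYP-D3(BJ)/def2-SVP in the gas phase, the energies are given in electronic energy and a barrier is counted from the reactant at its lowest located minimum, unless something else is named. On the order of the two barriers: the blind forecast that the shift away from the group path would have the lower barrier holds: the barrier in electronic energy above the reactant at its lowest located minimum at ωB97M-V/def2-TZVP//B3LYP-D3(BJ)/def2-SVP in the gas phase on the shift away from the group path, 14.8 kcal/mol, is lower than that on the shift onto the substituted carbon path, 16.8 kcal/mol. The blind forecast of 3.0 kcal/mol for the gap by which the shift away from the group path would lie below the other, both barriers taken in electronic energy above the reactant at its lowest located minimum at ωB97M-V/def2-TZVP//B3LYP-D3(BJ)/def2-SVP in the gas phase, came out 1.0 kcal/mol too large, which counts as a hit.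

Now the saddle points. For the progress of the bonds, by bond order is meant the Wiberg bond order in the IAO basis, at B3LYP-D3(BJ)/def2-SVP. Take the saddle point on the way to C8, where C6 bridges C8 and C3. There C6-C8 at the transition state of the shift away from the group path, 1.86 Å, and C6-C3, 1.86 Å, are about the same. At this structure on average the two forming and breaking bonds stand at 49% of their change in bond order at the transition state of the shift away from the group path, and it has a synchronicity of 0.94 at the transition state of the shift away from the group path.

Next, the saddle point on the way to C5, where C6 bridges C5 and C3. There C6-C5 at the transition state of the shift onto the substituted carbon path, 1.92 Å, and C6-C3, 1.93 Å, are about the same. At this structure on average the two forming and breaking bonds stand at 50% of their change in bond order at the transition state of the shift onto the substituted carbon path, and it has a synchronicity of 0.86 at the transition state of the shift onto the substituted carbon path. The transition state is central in both paths.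

Between the two routes, the shift away from the group path is favoured over the shift onto the substituted carbon path, of the paths computed, and the barrier in electronic energy above the reactant at its lowest located minimum at ωB97M-V/def2-TZVP//B3LYP-D3(BJ)/def2-SVP in the gas phase of the shift away from the group path lies 2.0 kcal/mol below that of the shift onto the substituted carbon path.

Side by side, the progress comes first: the mean share of their change in bond order that the two forming and breaking bonds have made at the transition state of the shift onto the substituted carbon path, 50%, and that at the transition state of the shift away from the group path, 49%, are about the same. Then the balance of the two bonds: the synchronicity at the transition state of the shift away from the group path, 0.94, is larger than that at the transition state of the shift onto the substituted carbon path, 0.86. Then the bond that breaks on both routes: C6-C3 at the transition state of the shift away from the group path, 1.86 Å, is shorter than that bond at the transition state of the shift onto the substituted carbon path, 1.93 Å.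

Does the C6-C3 distance at the transition state go along with the barrier here?

In this pair the lower barrier in electronic energy above the reactant at its lowest located minimum at ωB97M-V/def2-TZVP//B3LYP-D3(BJ)/def2-SVP in the gas phase goes with the shorter C6-C3 distance at the transition state.

Now the reaction energies. The reaction energy in electronic energy between the reactant and the product, each at its lowest located minimum at ωB97M-V/def2-TZVP//B3LYP-D3(BJ)/def2-SVP in the gas phase on the shift onto the substituted carbon path, 0.8 kcal/mol, is higher than that on the shift away from the group path, -1.5 kcal/mol.

Last come the barriers once more: the barrier in electronic energy above the reactant at its lowest located minimum at B3LYP-D3(BJ)/def2-SVP in the gas phase on the shift onto the substituted carbon path, 16.3 kcal/mol, is higher than that on the shift away from the group path, 13.9 kcal/mol.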